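In `CC(C)(C)c1ccc[c:5]([N+:2]#[C-:8])c1>>CC(C)(C)c1ccc[c:5]([C:8]#[N:2])c1` you have two bonds to watch: C5-C8 has to be made and C5-N2 has to be broken. The step drawn here, read from left to right, is a rearrangement of an isocyanide to a nitrile.

Let us read the structures slowly, because everything today starts from them. Look at the left side. You have a six-membered aromatic ring with a tert-butyl group on it, and one ring carbon away from that group sits C5. What does C5 hold? It holds N2, and N2 is joined by a triple bond to the terminal atom C8. N2 carries a formal plus charge and C8 a formal minus charge.

Now look at the right side. The ring and the tert-butyl group are drawn as they were. C5 now holds C8, the triple bond is still drawn between C8 and N2, and N2 has become the terminal atom. Both formal charges have gone. So the two atoms of the group stay joined to each other, and they trade places on the ring. Which atoms change their bonds? C5, C8 and N2, and nothing else in the molecule.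

That leaves you with three questions. How high is the barrier? Where on the path does the transition state lie? And do C5-C8 and C5-N2 change together or one after the other? Let us walk the path from the reactant end and see. You need two conventions for the walk. Barriers are counted from the minimum at the reactant end of the path; unless something else is named they are given in electronic energy, in the gas phase, at B3LYP-D3(BJ)/def2-SVP. The bond orders are of Wiberg's kind, in the IAO basis and the charges are IAO charges.

Where do the atoms stand on the climb? Keep your eye on C5 and its two contacts, one to C8 and one to N2. 24% into the stretch of the path in which the bonds change, the electronic energy at B3LYP-D3(BJ)/def2-SVP in the gas phase stands at 30.5 kcal/mol above the minimum at the reactant end of the path; C5-C8 is 2.05 Å long (bond order 0.18), C5-N2 is 1.48 Å long (0.87).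

Now go on to the top. Where is it? The transition state lies at 63% of the stretch of the path in which the bonds change, and judged by how far the bond changes have come, the transition state is late. How high is it? In the calculation the climb comes out as a 42.1 kcal/mol barrier in electronic energy above the minimum at the reactant end of the path at B3LYP-D3(BJ)/def2-SVP in the gas phase. Right beside it stands a 37.1 kcal/mol barrier in electronic energy above the minimum at the reactant end of the path at ωB97M-V/def2-TZVP//B3LYP-D3(BJ)/def2-SVP in the gas phase.

Now for your third question. What does the path look like as a whole? Along the path the bonds change in one stage. Next, ask of each bond where its change reaches the midpoint. C5-C8 reaches half of its change at 54% of the stretch of the path in which the bonds change, and C5-N2 reaches half of its change at 57% of that stretch.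

Now step over the top and look at the same two contacts on C5 once more. 77% into the stretch of the path in which the bonds change, the electronic energy at B3LYP-D3(BJ)/def2-SVP in the gas phase stands at 39.1 kcal/mol above the minimum at the reactant end of the path; C5-C8 is 1.57 Å long (bond order 0.83), C5-N2 is 1.96 Å long (0.25). At 77% of that stretch the path is not yet at its end: the energy there lies 58.3 kcal/mol above the minimum at the product end of the path. The calculation gives a reaction energy in electronic energy between the minima at the two ends of the path at B3LYP-D3(BJ)/def2-SVP in the gas phase that comes to -19.2 kcal/mol.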